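The forecaster had the two structures, the drawn product and the list of bonds that change, along with the level and the medium, and it had no number from the calculation. It had no barrier, no bond length and no charge to lean on. On the page stands `CC(C)(C)[N+:7](=[CH2:8])[O-:2].FC(F)(F)OC[C:1]#[CH:4]>>CC(C)(C)[N:7]1[CH2:8][C:1](COC(F)(F)F)=[CH:4][O:2]1`.

As drawn, from left to right, this step is a 1,3-dipolar cycloaddition of a nitrone to an alkyne.

Partner A is `[CH2:8]=[N+:7]([O-:2])C(C)(C)C`, which bears O2, N7 and C8, and partner B is `[CH:4]#[C:1]COC(F)(F)F`, which bears C1 and C4.

Reading the drawing is easy enough. In partner A the tert-butyl group sits on N7, and O2 and the methylene end C8 are both attached to that nitrogen. In partner B, C1 carries the trifluoromethoxymethyl group and C4 is the terminal carbon with its hydrogen. Two bonds form, C8-C1 and O2-C4, and C8-N7 drops to a single bond while C1-C4 drops from a triple to a double bond. The product ring holds N7, C8, C1, C4 and O2, five atoms as drawn.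

The forecaster mistook the nitrone carbon for the more nucleophilic end, which in a nitrone is the oxygen, and reasoned that the terminal alkyne carbon would be the better place for the nitrone carbon to attack. It expected the drawn pairing of C8 with the internal carbon C1 to work partly against that supposed preference and to push the barrier up. It expected the trifluoromethoxymethyl group to help the attack a little and to take part of that gain back at C1. The forecaster also reasoned that an alkyne would react less readily than an alkene because its two carbons would have to bend as the ring forms. It expected the loss of translation and rotation to add to the free-energy cost. The forecaster concluded that these costs would fix the height of the barrier. It expected the carbon-oxygen bond to be the shorter of the two forming bonds at the saddle point. It expected that saddle point to sit about midway along the path. All of that would wait on the calculation.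

The optimised saddle point comes first. The carbon-carbon contact there is a C8-C1 distance of 2.23 Å at the transition state; the forecast of 2.28 Å for C8-C1 came out 0.05 Å too long, which counts as a hit. Across the ring from it, the optimised structure has an O2-C4 distance of 2.05 Å. The forecast of 2.18 Å for O2-C4 came out 0.13 Å too long, which counts as a hit. In the finished ring the calculation has a C8-C1 distance of 1.51 Å at the product end of the path and an O2-C4 distance of 1.34 Å.

Lengths alone give no clear measure of progress, so bond orders come next. The charges are IAO charges and the bond orders are of Wiberg's kind, in the IAO basis, at B3LYP-D3(BJ)/def2-SVP. How far have the bonds come? The two new ones appear as C8-C1 with a bond order of 0.32 at the transition state and O2-C4 with a bond order of 0.35. The bonds already present in the partners stand as C8-N7 with a bond order of 1.43, C1-C4 with a bond order of 2.46 and N7-O2 with a bond order of 1.23. C8-C1 stands at 32% of its change in bond order, and O2-C4 stands at 30% of its change in bond order. The two forming bonds have made 31% of their change in bond order on average. The blind forecast that the transition state would be central does not hold: the saddle point is early. Over the whole path, along the path the bonds change in one stage.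

Now the energy of the step. Energies are given in free energy (low modes after Grimme, 1 atm) at ωB97M-V/def2-TZVP//B3LYP-D3(BJ)/def2-SVP in the gas phase and a barrier is counted from the complex of the two partners, unless something else is named. Looking at the frontier orbitals of the two molecules, the gap from the HOMO of partner B to the LUMO of partner A at B3LYP-D3(BJ)/def2-SVP, 7.4 eV, is larger than the gap from the HOMO of partner A to the LUMO of partner B at B3LYP-D3(BJ)/def2-SVP, 6.0 eV. The whole step comes with a reaction energy of -39.9 kcal/mol at ωB97M-V/def2-TZVP//B3LYP-D3(BJ)/def2-SVP in the gas phase, in free energy (low modes after Grimme, 1 atm), between the minima at the two ends of the path. Pulling each partner into its saddle-point shape takes energy, and the electronic distortion energy of partner A at B3LYP-D3(BJ)/def2-SVP in the gas phase, 10.6 kcal/mol, and that of partner B, 10.6 kcal/mol, are about the same. The 10.6 kcal/mol of electronic energy to distort partner A, the 10.6 kcal/mol of electronic energy to distort partner B and the electronic interaction energy of -15.1 kcal/mol between them add up to the barrier of 6.1 kcal/mol in electronic energy above the separated molecules at B3LYP-D3(BJ)/def2-SVP in the gas phase. For the climb itself the calculation gives a 20.6 kcal/mol barrier at ωB97M-V/def2-TZVP//B3LYP-D3(BJ)/def2-SVP in the gas phase, in free energy (low modes after Grimme, 1 atm), above the complex of the two partners. The blind forecast of 23.5 kcal/mol for the barrier in free energy (low modes after Grimme, 1 atm) above the complex of the two partners at ωB97M-V/def2-TZVP//B3LYP-D3(BJ)/def2-SVP in the gas phase came out 2.9 kcal/mol too high.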